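Before any numbers, I look at what sits on each reacting atom. The small partner is `[CH:2]#[N+:1][NH-:6]`, a chain of three heavy atoms. C2 carries one hydrogen and is drawn with a triple bond to N1. N1 has the formal plus charge, and N6 carries one hydrogen and the formal minus charge. The other partner is `N#CC[C:4]1=[CH:3]CCCC1`, a six-membered carbon ring with one double bond, between C4 and C3. The two ends of that double bond are plainly different. C4 carries the cyanomethyl group and no hydrogen, with the cyano group one carbon away from it. C3 carries one hydrogen and has only the ring beside it.

The two ends of the chain, C2 and N6, each have to find one carbon of the double bond, and a five-membered ring then closes onto the six-membered one. That can be done in two ways, and that is the fork. One way is drawn as `[CH:2]#[N+:1][NH-:6].N#CC[C:4]1=[CH:3]CCCC1>>N#CC[C@@:4]12CCCC[C@@H:3]1[NH:6][N:1]=[CH:2]2`: C2-C4 forms and N6-C3 forms. The other is drawn as `[CH:2]#[N+:1][NH-:6].N#CC[C:4]1=[CH:3]CCCC1>>N#CC[C@@:4]12CCCC[C@@H:3]1[CH:2]=[N:1][NH:6]2`: C2-C3 forms and N6-C4 forms. In both, the double bond of the ring drops to a single bond, and C2-N1, drawn triple in the chain, is drawn double in the new ring.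

The products show the difference at a glance. In `N#CC[C@:4]12[CH:2]=[N:1][NH:6][C@H:3]1CCCC2` the carbon with the cyanomethyl group is bonded to C2, the carbon of the ring's carbon-nitrogen double bond. In `N#CC[C@@:4]12CCCC[C@@H:3]1[CH:2]=[N:1][NH:6]2` that same carbon is bonded to N6, which keeps its hydrogen.

One word on the yardstick for the bonds: by bond order is meant the Wiberg bond order in the IAO basis, at B3LYP-D3(BJ)/def2-SVP. Three things are open. How far apart are the reacting atoms at each transition state? How high is each barrier? And does anything set the two transition states apart?

Take the pairing of C2 with C4. Its saddle point has C2-C4 at 2.24 Å and N6-C3 at 2.38 Å at the transition state of the cyanomethyl-bearing carbon at carbon path. Are the two new bonds moving at an even pace on this path? On that, C2-C4 and N6-C3 are about equally far along at the transition state of the cyanomethyl-bearing carbon at carbon path.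

Now the other pairing, with the cyanomethyl-bearing carbon going to nitrogen. Its saddle point has C2-C3 at 2.25 Å and N6-C4 at 2.43 Å at the transition state of the cyanomethyl-bearing carbon at nitrogen path.

Now the energies, and energies are given in electronic energy at ωB97M-V/def2-TZVP//B3LYP-D3(BJ)/def2-SVP in the gas phase and a barrier is counted from the separated molecules, unless something else is named. Both paths begin from the same pair of molecules, so the two climbs can be read side by side. For this pair, the barrier in electronic energy above the separated molecules at ωB97M-V/def2-TZVP//B3LYP-D3(BJ)/def2-SVP in the gas phase on the cyanomethyl-bearing carbon at nitrogen path, 10.1 kcal/mol, and that on the cyanomethyl-bearing carbon at carbon path, 9.9 kcal/mol, are about the same. Put as one gap, the barrier in electronic energy above the separated molecules at ωB97M-V/def2-TZVP//B3LYP-D3(BJ)/def2-SVP in the gas phase of the cyanomethyl-bearing carbon at carbon path and that of the cyanomethyl-bearing carbon at nitrogen path lie 0.2 kcal/mol apart, which counts as about the same. As for a verdict between the two, the cyanomethyl-bearing carbon at carbon path and the cyanomethyl-bearing carbon at nitrogen path lie too close to name a winner.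

What, then, can be said about the two saddle points themselves? Where do they stand on the way from the molecules to the products? In the calculation, the transition state is early in both paths. How much of the new bonding is in place at that point? Here the mean share of their change in bond order that the two forming bonds have made at the transition state of the cyanomethyl-bearing carbon at nitrogen path, 25%, and that at the transition state of the cyanomethyl-bearing carbon at carbon path, 28%, are about the same. And how evenly do the two forming bonds share the work on each path? On this measure, the synchronicity at the transition state of the cyanomethyl-bearing carbon at carbon path, 0.93, is larger than that at the transition state of the cyanomethyl-bearing carbon at nitrogen path, 0.84.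

What about the far end of each path, the two ring systems as drawn? For those, the reaction energy in electronic energy between the separate, relaxed molecules of the two sides at ωB97M-V/def2-TZVP//B3LYP-D3(BJ)/def2-SVP in the gas phase on the cyanomethyl-bearing carbon at nitrogen path, -68.2 kcal/mol, and that on the cyanomethyl-bearing carbon at carbon path, -67.4 kcal/mol, are about the same.

One last check goes to the level used for the geometries. There, the barrier in electronic energy above the separated molecules at B3LYP-D3(BJ)/def2-SVP in the gas phase on the cyanomethyl-bearing carbon at nitrogen path, 6.3 kcal/mol, and that on the cyanomethyl-bearing carbon at carbon path, 5.8 kcal/mol, are about the same.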